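In `C/[N:2]=[CH:3]/[CH-:1][N+:9]#[C:7]c1ccc(Br)cc1>>C[n:2]1[cH:3][cH:1][n:9][c:7]1-c1ccc(Br)cc1`, a methyl group sits on N2 and a para-bromophenyl group sits on C7, and these two atoms stand at the two ends of the open chain N2, C3, C1, N9, C7. The step drawn here, read from left to right, is a ring closure of a C-imidoyl nitrile ylide to an imidazole. The reactant is an overall neutral molecule drawn with separated formal charges: a positive charge on N9 and a negative charge on C1, which carries one hydrogen. C3 carries one hydrogen as well. In the reactant, N2 is double-bonded to C3, and C7 is triple-bonded to N9. The product is an imidazole with the methyl group on one ring nitrogen and the para-bromophenyl group on the ring carbon between the two nitrogens. Its ring has five atoms, two of them nitrogen. One bond is new on the product side: C7-N2, which closes the ring. No bond breaks. With the product ring written in alternating single and double bonds, C3-N2 drops to a single bond and C1-C3 rises to a double bond, while the triple bond C7-N9 becomes a double bond. The formal charges on N9 and C1 are absent from the product. The methyl group on N2 and the para-bromophenyl group on C7 now stand on neighbouring ring atoms. The level is B3LYP-D3(BJ)/def2-SVP in the gas phase, for geometries and harmonic frequencies too; throughout this class one molecule becomes another; the two reaction energies told here are taken between the reactant and the product, each at its lowest located minimum, as the product side's energy less the reactant side's; free energies are for ideal gases at 298.15 K, each species at 1 atm; the entropy term of a correction is minus that temperature times the change of entropy, so a loss of entropy gives it a plus sign. This step's reaction energy is -58.5 kcal/mol in electronic energy and -53.3 kcal/mol in free energy: a correction of +5.2 kcal/mol. Zero-point energy and thermal enthalpy give +2.1 kcal/mol of the correction, the entropy term +3.1 kcal/mol. Taking every class together, over 17,607 computed steps in which one molecule becomes another, none larger than 26 non-hydrogen atoms, the corrections centre on a median of +0.1 kcal/mol, with four in five between -1.6 kcal/mol and +3.1 kcal/mol; a step of an unknown class can go by the rule by the count of molecules: its electronic reaction energy alone, with a margin of 3.0 kcal/mol. The 77 steps counted for this class have their median correction at +4.9 kcal/mol, and four in five of the corrections lie between +3.8 kcal/mol and +5.8 kcal/mol; the step told here stands inside that range. Knowing the class sharpens the estimate: add 4.9 kcal/mol to the electronic reaction energy of a further step to reach the one in free energy, margin 1.1 kcal/mol (how far that range reaches from its median: at least four in five of the counted steps stay within that margin); both margins are on the correction between the two kinds of energy, neither on the level's own error. This step by the count of molecules: -58.5 kcal/mol unchanged, against -53.3 kcal/mol from the calculation, a gap of 5.2 kcal/mol, outside the count's margin of 3.0 kcal/mol. With the class's median instead, -58.5 kcal/mol plus 4.9 kcal/mol makes -53.6 kcal/mol, 0.3 kcal/mol away from the computed -53.3 kcal/mol, inside the class's margin of 1.1 kcal/mol; here the class's rule comes nearer. With the geometries unchanged, a better level, ωB97M-V/def2-TZVP, gives this step an electronic reaction energy of -66.2 kcal/mol.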